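`O=[c:6]1[o:3][n:7][c:4](-[c:1]2ccc(Cl)o2)[o:5]1`

How far along its path does the saddle point of this step lie, and where does that place the step among the others of its class?

On C4 of the reactant `O=[c:6]1[o:3][n:7][c:4](-[c:1]2ccc(Cl)o2)[o:5]1` sits a furan ring, attached through its carbon C1. C1 is bonded to the furan oxygen, and that oxygen is bonded in turn to the furan carbon that carries the chlorine. The other neighbours of C4 are N7 and O5. C6 carries a carbonyl oxygen beside its ring oxygens O3 and O5. N7, O3 and O5 bear nothing beyond their ring neighbours. The step as drawn is `O=[c:6]1[o:3][n:7][c:4](-[c:1]2ccc(Cl)o2)[o:5]1>>O=[C:6]=[O:3].Clc1cc[c:1]([N:7]=[C:4]=[O:5])o1`. The step drawn here, read from left to right, is a loss of carbon dioxide from a dioxazolone to an isocyanate (the Lossen type).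

The heterocycle of the reactant has five ring atoms. Going round it, they are C6, O3, N7, C4 and O5, and O5 closes back onto C6. C6 is a carbonyl carbon held between two ring oxygens, and C4 stands between N7 and O5 and holds the one substituent of the ring, the chlorofuran group. On the product side stand two molecules. One is carbon dioxide, `O=[C:6]=[O:3]`, built from C6, O3 and the carbonyl oxygen of the reactant. The other is the isocyanate `Clc1cc[c:1]([N:7]=[C:4]=[O:5])o1`, in which the furan ring is bonded through C1 to N7, N7 to C4, and C4 to O5, with the chlorine still on its furan carbon.

Going from left to right, three bonds break and one forms. N7-O3 breaks and C6-O5 breaks; these two cuts open the ring and set C6 free with its two oxygens. C1-C4 breaks and C1-N7 forms, and the furan group thereby moves from C4 to the neighbouring N7. O3-C6 rises to a double bond in the carbon dioxide, and C4-O5 rises to a double bond in the isocyanate. N7 keeps C4 as its neighbour throughout. Apart from C1, nothing in the furan ring changes its connections, and the chlorine stays out of the changing bonds. All of this is drawn as a single step, with one saddle point between the reactant and the two products. What the path has to tell is how far C1-N7, C1-C4, N7-O3 and C6-O5 have come at that saddle point.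

A bond's progress is the share made of its change in Wiberg bond order from end to end of the path; the energies, electronic, in the gas phase, at B3LYP-D3(BJ)/def2-SVP, count from the minimum at the reactant end of the path. The barrier comes to 39.2 kcal/mol, the reaction energy to -47.3 kcal/mol. At the saddle point C1-N7 measures 2.09 Å (bond order 0.21), C1-C4 measures 1.49 Å (bond order 0.90), N7-O3 measures 1.93 Å (bond order 0.36) and C6-O5 measures 2.02 Å (bond order 0.26). 43%: so far, on the mean, the four forming and breaking bonds have come at the saddle point; over 65 steps of the class, computed alike, the median is 45%, and the middle eight tenths run from 44% to 46%: this step lies at the lower edge of that span, within a point of its end. Cut in two at their median reaction energy, -46.0 kcal/mol, these steps stand so: the more downhill half has its saddle points at a median of 45%, the other half at 46%: within a point of each other: in this class the two halves do not part; this step is of the more downhill half. Its class beside two others computed alike, in the order of their median reaction energies; each gives that median and the median of how far the bonds have come at the saddle points: this step's own class, 65 steps: -46.0 kcal/mol, 45%; 90 steps of the kind a [3,3]-sigmatropic rearrangement of an allylic imidate to an amide (the Overman type): -19.1 kcal/mol, 45%; 44 steps of the kind a loss of carbon dioxide from a 1,3,4-oxathiazol-2-one to a nitrile sulfide: +8.6 kcal/mol, 62%. Within one point of the median of this step's class: there lie eight of ten or more of its steps, and so much a next step of the class has to allow for.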